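Bonds to make and break in `c1cc(ccc1OCc1ccccc1)Nc1nc2nonc2n[c:2]1[O-:6].[CH3:1][Cl:3]>>c1c(OCc2ccccc2)ccc(Nc2nc3c(n[c:2]2[O:6][CH3:1])non3)c1.[Cl-:3]`: O6-C1 forms and C1-Cl3 breaks. Reading the drawing, O6 stays bonded to C2 on both sides, and the negative charge sits on O6 in the substrate and on Cl3 in the products. C2 belongs to a six-membered ring with two ring nitrogens, and that ring is fused to a five-membered ring holding two nitrogens and one oxygen. The ring carbon next to C2 carries the amine nitrogen, which links to a benzene ring bearing the benzyloxy group. In the chloromethane, C1 carries three hydrogens and Cl3.

What happens here is a displacement of halide from an alkyl halide by an aryloxide.

Note to self: one saddle point can carry several correct barriers. How high is it? Which kind of energy goes with each figure? And what is the zero of the count?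

Conventions for everything below: values are gas-phase electronic energy, counted from the separated molecules, unless noted. The origin of both energies and geometries is OrbMol v2, a neural network potential.

The step has a barrier that comes to 14.9 kcal/mol above the separated molecules, in electronic energy. The path was followed from a single initial conformer.

Now the kind of energy, moving on from the bare electronic figure. The treatment of low modes after Grimme gives each vibration an entropy between that of a harmonic oscillator and that of a free rotor, closer to the rotor the softer the vibration, while zero-point energy and enthalpy stay harmonic. Free energy (low modes treated after Grimme, at 298 K and 1 atm) in place of electronic energy raises the barrier counted from the isolated molecules by 11.8 kcal/mol. The step then has a barrier that comes to 26.7 kcal/mol above the separate molecules, in free energy.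

Now the zero. With two molecules reacting, there are two candidates for it, so which figure belongs to the other one? The electronic figure on that other zero is a barrier that comes to 23.9 kcal/mol above the partners' complex, in electronic energy. Counting from the complex of both partners instead of the isolated molecules puts 9.0 kcal/mol on the electronic barrier. The free-energy figure on that zero is a barrier that comes to 25.3 kcal/mol above the partners' complex, in free energy. The potential was trained to match ωB97M-V in def2-TZVPD.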